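`CCO[C:4]1=[CH:7][CH:9]=[CH:3][C@@H:6]1[SiH:1](C)C`

The molecule is built on a five-membered carbon ring. The saturated ring carbon C6 carries a dimethylsilyl group, bound through Si1, and one hydrogen. One neighbour of C6 is C4, which bears an ethoxy group and is double-bonded to C7. The other neighbour is C3, which carries only hydrogen and is double-bonded to C9. The step is drawn as `CCO[C:4]1=[CH:7][CH:9]=[CH:3][C@@H:6]1[SiH:1](C)C>>CCO[C:4]1=[CH:6][C@@H:3]([SiH:1](C)C)[CH:9]=[CH:7]1`. As drawn, from left to right, this step is a [1,5]-sigmatropic shift of a silyl group around a cyclopentadiene ring. Si1-C6 breaks and Si1-C3 forms. C6-C4 rises to a double bond and C9-C7 rises to a double bond; C3-C9 drops to a single bond and C7-C4 drops to a single bond.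

The forecaster reasoned that silicon would migrate easily because its bond to carbon would be long and polarizable. The forecaster judged that the ethoxy group would neither strongly assist nor impede the shift because it would not stand on the migration terminus C3. The forecaster expected a slight stabilisation of positive character developing on the ring to lower the barrier a little. In the reactant the oxygen lone pair should conjugate along the whole diene. In the product the ethoxy group would occupy an internal diene position, and that cross-conjugated arrangement should be slightly less favourable. The forecaster concluded that the step would be slightly endothermic.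

The next question is how high the saddle point lies. Barriers are counted from the reactant at its lowest located minimum; unless something else is named they are given in electronic energy, in the gas phase, at ωB97M-V/def2-TZVP//B3LYP-D3(BJ)/def2-SVP. The calculation gives a barrier in electronic energy above the reactant at its lowest located minimum at ωB97M-V/def2-TZVP//B3LYP-D3(BJ)/def2-SVP in the gas phase that comes to 17.4 kcal/mol. The blind forecast of 16.0 kcal/mol for the barrier in electronic energy above the reactant at its lowest located minimum at ωB97M-V/def2-TZVP//B3LYP-D3(BJ)/def2-SVP in the gas phase came out 1.4 kcal/mol too low, which counts as a hit.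

The path also has a starting point of its own, the minimum at its reactant end. From there the same saddle point carries a barrier in electronic energy above the minimum at the reactant end of the path at ωB97M-V/def2-TZVP//B3LYP-D3(BJ)/def2-SVP in the gas phase that comes to 15.6 kcal/mol.

The choice of level is a further variable. Keeping the structures of the saddle point and of the minima on both sides as B3LYP-D3(BJ)/def2-SVP gave them, the barrier in electronic energy above the reactant at its lowest located minimum in the gas phase is 19.4 kcal/mol at B3LYP-D3(BJ)/def2-SVP, 16.6 kcal/mol at M06-2X/6-31G(d), 16.4 kcal/mol at M06-2X/def2-TZVP, 19.1 kcal/mol at ωB97X-D/6-311+G(d,p) and 17.4 kcal/mol at ωB97M-V/def2-TZVP. Each of these entries can be set beside the level that produced the structures. Set against B3LYP-D3(BJ)/def2-SVP, M06-2X/6-31G(d)//B3LYP-D3(BJ)/def2-SVP lowers the barrier, counted from the reactant at its lowest located minimum, by 2.8 kcal/mol, both in electronic energy in the gas phase. Next, set against B3LYP-D3(BJ)/def2-SVP, M06-2X/def2-TZVP//B3LYP-D3(BJ)/def2-SVP lowers the barrier, counted from the reactant at its lowest located minimum, by 3.0 kcal/mol, both in electronic energy in the gas phase. Last among the shifts, set against B3LYP-D3(BJ)/def2-SVP, ωB97X-D/6-311+G(d,p)//B3LYP-D3(BJ)/def2-SVP moves the barrier, counted from the reactant at its lowest located minimum, by 0.2 kcal/mol, which counts as about the same, both in electronic energy in the gas phase.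

The step leads to the isomer with silicon on C3, where C4 is double-bonded to C6 and C7 to C9. The path closes with a 2.8 kcal/mol reaction energy in electronic energy between the minima at the two ends of the path at ωB97M-V/def2-TZVP//B3LYP-D3(BJ)/def2-SVP in the gas phase. The geometry's level yields a 3.4 kcal/mol reaction energy in electronic energy between the minima at the two ends of the path at B3LYP-D3(BJ)/def2-SVP in the gas phase. The step also has a 0.5 kcal/mol reaction energy in electronic energy between the separate, relaxed molecules of the two sides at ωB97M-V/def2-TZVP//B3LYP-D3(BJ)/def2-SVP in the gas phase. The blind forecast of 1.5 kcal/mol for the reaction energy in electronic energy between the separate, relaxed molecules of the two sides at ωB97M-V/def2-TZVP//B3LYP-D3(BJ)/def2-SVP in the gas phase came out 1.0 kcal/mol too high, which counts as a hit.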